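In `CC(=O)O[C:2]1=[C:9](Cl)[C:10](=[O:4])[C:7](=[O:6])[O:5]1>>CC(=O)O[C:2]([C:9](Cl)=[C:10]=[O:4])=[O:5].[C-:7]#[O+:6]` the bonds that have to be broken are O5-C7 and C7-C10, and no pair of atoms that stands apart on the left is joined on the right. As drawn, from left to right, this step is a loss of carbon monoxide from a furan-2,3-dione to an alpha-oxoketene. What is the molecule on the left? It is a five-membered ring of C2, C9, C10, C7 and O5, with O5 as the ring oxygen. C2 and C9 are joined by a double bond, and C10 and C7 are neighbouring carbonyl carbons. What sits at the reacting atoms? C2 bears an acetyloxy group, and C9 bears a chlorine atom. Cut O5-C7 and C7-C10, and what do you hold? You hold two molecules. One is carbon monoxide, `[C-:7]#[O+:6]`, made of C7 and O6 and drawn with a triple bond, a formal negative charge on C7 and a formal positive charge on O6. The other is the open chain `CC(=O)O[C:2](=[O:5])[C:9](Cl)=[C:10]=[O:4]`, the alpha-oxoketene. In it O5-C2 rises to a double bond, and C2 is a carbonyl carbon. C9-C2 drops to a single bond. C10-C9 rises to a double bond, and C9, C10 and O4 form the ketene unit. Everything here is at B3LYP-D3(BJ)/def2-SVP in the gas phase, the geometries and harmonic frequencies too; the two reaction energies told here are taken between the separate, relaxed molecules of the two sides, as the product side's energy less the reactant side's; throughout this class one molecule becomes two; 298.15 K, every species an ideal gas at 1 atm. For this step the calculation gives a reaction energy of 15.3 kcal/mol in electronic energy and of -0.1 kcal/mol in free energy: its correction is -15.4 kcal/mol. The entropy term alone comes to -13.0 kcal/mol: two molecules move and turn freely where one did, and what was vibration is now free motion; beside the entropy term stands -2.4 kcal/mol of zero-point energy and thermal enthalpy. Over all 8,144 computed steps in which one molecule becomes two, whatever their class, none larger than 24 non-hydrogen atoms, the correction has a median of -15.1 kcal/mol, and four in five lie between -17.1 kcal/mol and -13.3 kcal/mol; a step of an unknown class can go by this: take 15.1 kcal/mol off its electronic reaction energy, give or take 2.0 kcal/mol. The margin is too narrow for some kinds of splitting, though, which take off about 18 kcal/mol. Within the class, over 350 counted steps, the correction has its median at -15.7 kcal/mol; -16.2 kcal/mol to -14.9 kcal/mol holds four of five; this step lies inside that range. The class's rule gives a further step's reaction energy in free energy as its electronic reaction energy less 15.7 kcal/mol, give or take 0.8 kcal/mol, that range's farthest reach from its median; the two margins come from how far the corrections scatter; the error of the level itself is in neither. Here the rule by the count of molecules yields 0.2 kcal/mol and the calculation -0.1 kcal/mol: a gap of 0.3 kcal/mol, inside that rule's margin of 2.0 kcal/mol. The class's rule yields 15.3 kcal/mol less 15.7 kcal/mol, that is -0.4 kcal/mol, and leaves 0.3 kcal/mol to the computed -0.1 kcal/mol: inside the class's margin of 0.8 kcal/mol; of the two rules neither lands nearer.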